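Which groups sit on the reacting atoms can be read off the reaction as drawn, `C/[N+:5]([CH2-:8])=[CH:2]/[C:10](C)=[O:7].N#CC[CH:1]=[CH2:3]>>C[N:5]1[CH2:8][C@@H:1](CC#N)[CH2:3][C@@H:2]1[C:10](C)=[O:7]`. On the left, N5 carries a methyl group and a formal positive charge. It joins C8, a methylene end with a formal negative charge, to C2, which bears the acetyl group through C10. In the alkene, C1 carries the cyanomethyl group and C3 is a terminal methylene end. C2-C3 and C8-C1 are the two bonds that form. The product holds a five-membered ring with the nitrogen as a member.

As drawn, from left to right, this step is a 1,3-dipolar cycloaddition of an azomethine ylide to an alkene.

The forecaster reasoned that the methylene beside the cyano group would let that group act only through a mild inductive pull. It thought the acetyl group on C2 would spread part of the negative charge and leave the dipole somewhat less reactive. The forecaster expected the alkene to behave close to a plain terminal olefin. It reasoned that so poorly activated a partner would give a barrier of middling height. The forecaster reasoned that turning the dipole and a pi bond into two strong sigma bonds would make the step strongly downhill. It thought the acetyl group on the reactant would trim that gain a little.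

Those expectations can now meet the numbers. Energies are given in electronic energy at ωB97M-V/def2-TZVP//B3LYP-D3(BJ)/def2-SVP in the gas phase, unless something else is named, and a barrier is counted from the separated molecules. The saddle point of this step has the endo shape, with the acetyl carbonyl group s-cis to the reacting C2-N5 double bond. For it the calculation gives a 4.4 kcal/mol barrier in electronic energy above the separated molecules at ωB97M-V/def2-TZVP//B3LYP-D3(BJ)/def2-SVP in the gas phase. The blind forecast of 15.0 kcal/mol for the barrier in electronic energy above the separated molecules at ωB97M-V/def2-TZVP//B3LYP-D3(BJ)/def2-SVP in the gas phase came out 10.6 kcal/mol too high.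

The same saddle point can be quoted in several other ways. The first correction is applied to the bare figure. Here the climb comes to a 6.0 kcal/mol barrier in electronic energy with zero-point energy above the separated molecules at ωB97M-V/def2-TZVP//B3LYP-D3(BJ)/def2-SVP in the gas phase. A further correction comes next. For this step, going from electronic energy to enthalpy at B3LYP-D3(BJ)/def2-SVP in the gas phase moves the barrier, counted from the separated molecules, by 1.0 kcal/mol, which counts as about the same.

The free energy of activation is the difference in free energy between the saddle point and the reactants, at a stated temperature and standard state. Going from electronic energy to free energy (harmonic, 1 atm) at B3LYP-D3(BJ)/def2-SVP in the gas phase raises the barrier, counted from the separated molecules, by 14.5 kcal/mol. That corresponds to an 18.9 kcal/mol barrier in free energy (harmonic, 1 atm) above the separated molecules at ωB97M-V/def2-TZVP//B3LYP-D3(BJ)/def2-SVP in the gas phase. The treatment of the low modes is the next choice. With it the calculation arrives at a 19.7 kcal/mol barrier in free energy (low modes after Grimme, 1 atm) above the separated molecules at ωB97M-V/def2-TZVP//B3LYP-D3(BJ)/def2-SVP in the gas phase. The standard state is the last choice. The two remaining figures are a 17.0 kcal/mol barrier in free energy (harmonic, 1 M) above the separated molecules at ωB97M-V/def2-TZVP//B3LYP-D3(BJ)/def2-SVP in the gas phase and a 17.8 kcal/mol barrier in free energy (low modes after Grimme, 1 M) above the separated molecules at ωB97M-V/def2-TZVP//B3LYP-D3(BJ)/def2-SVP in the gas phase.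

What remains is where the step leads. The calculation gives a reaction energy in electronic energy between the minima at the two ends of the path at ωB97M-V/def2-TZVP//B3LYP-D3(BJ)/def2-SVP in the gas phase that comes to -46.1 kcal/mol. A second figure for this path is a reaction energy in electronic energy between the minima at the two ends of the path at B3LYP-D3(BJ)/def2-SVP in the gas phase that comes to -37.9 kcal/mol. The third figure is a reaction energy in electronic energy between the separate, relaxed molecules of the two sides at ωB97M-V/def2-TZVP//B3LYP-D3(BJ)/def2-SVP in the gas phase that comes to -57.1 kcal/mol. The blind forecast of -42.0 kcal/mol for the reaction energy in electronic energy between the separate, relaxed molecules of the two sides at ωB97M-V/def2-TZVP//B3LYP-D3(BJ)/def2-SVP in the gas phase came out 15.1 kcal/mol too high.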